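Note to self on this step: `C=[C:8]1[O:7][C:3](=O)[C@:6]1(C)C(=O)OCC>>C=[C:8]=[O:7].CCOC(=O)[C:6](C)=[C:3]=O`. Around the reacting atoms, C6 carries a methyl group and an ethyl ester group, C3 carries a carbonyl oxygen, and C8 carries a methylene end. The step drawn here, read from left to right, is a [2+2] cycloreversion of a 4-alkylidene beta-lactone to two ketenes.

The left side is a single molecule, `C=[C:8]1[O:7][C:3](=O)[C@:6]1(C)C(=O)OCC`, a lactone with a four-membered ring. That ring runs from C6 to C3 to O7 to C8 and back to C6. The right side is two molecules: the plain ketene `C=[C:8]=[O:7]`, which holds C8 and O7, and the substituted ketene `CCOC(=O)[C:6](C)=[C:3]=O`, which holds C6 and C3. Two ring bonds break, C6-C8 and C3-O7, and these two share no atom. C6-C3 rises to a double bond, and O7-C8 rises to a double bond. Each of those pairs is already bonded on the left, so the right side shows no new connection between atoms. On the right, C3 has two double bonds, one to C6 and one to its carbonyl oxygen, and C8 has two double bonds, one to O7 and one to its methylene carbon. O7 has C8 as its sole partner there. C6 is a stereocentre as drawn on the left, with four neighbours; on the right it has three neighbours and the drawing gives it no stereo mark.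

Electronic energies in the gas phase are used throughout; each reaction energy is taken between the separate, relaxed molecules of the two sides; one set of geometries, optimised at B3LYP-D3(BJ)/def2-SVP, serves both levels. The reaction energy of this step is 16.2 kcal/mol at B3LYP/def2-SVP, 21.3 kcal/mol at B3LYP-D3(BJ)/def2-SVP; the shift is +5.1 kcal/mol. Within the class, over 54 counted steps, shifts run from +3.2 kcal/mol to +5.5 kcal/mol in eight cases of ten, with a median of +3.9 kcal/mol; among those counted, this step lies inside that span. For a further step of this class, the estimate of the reaction energy at B3LYP-D3(BJ)/def2-SVP is the value at B3LYP/def2-SVP plus 3.9 kcal/mol, give or take 1.6 kcal/mol, as far as that span reaches from the median; that margin is on the change of level alone. Applied to this step, the rule turns 16.2 kcal/mol into 20.1 kcal/mol (plus 3.9 kcal/mol); the value computed at B3LYP-D3(BJ)/def2-SVP is 21.3 kcal/mol, 1.2 kcal/mol away, inside the margin.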